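As drawn, `CC(=O)[C:6]#[N+:3][N-:8]C.Fc1ccc([C:5]#[CH:7])cc1>>CC(=O)[c:6]1[n:3][n:8](C)[cH:7][c:5]1-c1ccc(F)cc1` has an acetyl group on C6 and a methyl group on N8 in one reactant, and a para-fluorophenyl group on C5 and a hydrogen on C7 in the other. As drawn, from left to right, this step is a 1,3-dipolar cycloaddition of a nitrile imine to an alkyne. The left side holds two separate molecules. In `C[N-:8][N+:3]#[C:6]C(C)=O`, an open chain, C6 is joined to N3 by a triple bond and N3 is joined to N8; N3 carries a formal positive charge and N8 a formal negative charge, and the acetyl carbonyl carbon is bonded directly to C6. The second molecule, `[CH:7]#[C:5]c1ccc(F)cc1`, is a terminal alkyne: C5 and C7 are joined by a triple bond, C5 is bonded to a benzene ring, and that ring carries fluorine para to C5. The right side is one molecule, `CC(=O)[c:6]1[n:3][n:8](C)[cH:7][c:5]1-c1ccc(F)cc1`, whose five-membered ring consists of three carbons and two adjacent nitrogens and which carries no formal charges. C6-C5 is a new bond, and it links the acetyl-bearing carbon to the aryl-bearing carbon. N8-C7 is the other new bond, and it links the methyl-bearing nitrogen to the carbon with the hydrogen. C6-N3 and C5-C7, triple bonds on the left, are ring bonds on the right. No pair of bonded atoms comes apart. The acetyl and aryl groups stand on neighbouring ring carbons, and N3 bears no substituent.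
Reaction energies are differences between the separate, relaxed molecules of the two sides; the comparison is of electronic energies in the gas phase; one set of geometries, optimised at B3LYP-D3(BJ)/def2-SVP, serves both levels. For this step the calculation gives a reaction energy of -109.0 kcal/mol at M06-2X/def2-TZVP and of -113.2 kcal/mol at ωB97M-V/def2-TZVP; that is a shift of -4.2 kcal/mol. Among the 384 steps counted for this class, the same change of level shifts the reaction energy by -4.0 kcal/mol in the median, by -5.1 kcal/mol to -3.1 kcal/mol in eight of ten; among those counted, this step lies inside that span. For a further step in this class, the reaction energy at ωB97M-V/def2-TZVP is estimated as the one at M06-2X/def2-TZVP less 4.0 kcal/mol, give or take 1.1 kcal/mol (how far the span above reaches from its median); the margin is on the shift between the two levels alone, not on how accurate either level is. Applied to this step, the rule turns -109.0 kcal/mol into -113.0 kcal/mol (less 4.0 kcal/mol); the calculation at ωB97M-V/def2-TZVP has -113.2 kcal/mol; 0.2 kcal/mol apart, inside the margin.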